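`O=[C:9]=[CH:4]C(F)(F)F.Fc1cc(F)cc([CH:3]=[O:5])c1>>O=[C:9]1[C@H:4](C(F)(F)F)[C@@H:3](c2cc(F)cc(F)c2)[O:5]1`

`O=[C:9]=[CH:4]F.Fc1cc(F)cc([CH:3]=[O:5])c1>>O=[C:9]1[C@@H:4](F)[C@H:3](c2cc(F)cc(F)c2)[O:5]1`

The two reactions drawn here belong to one class: read from left to right, each is a [2+2] cycloaddition of a ketene with a carbonyl compound to a beta-lactone.

Common to both members: the aldehyde partner, a benzene ring carrying an aldehyde group and two fluorines, each fluorine meta to the aldehyde group. C3 is the aldehyde carbon and O5 its oxygen; C3 also bears one hydrogen and the ring. The other partner is a ketene in each case. C9 is its central carbon, double-bonded to a terminal oxygen and to C4, and C4 carries one hydrogen and one substituent.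

Bonds, for both reactions at once. Two bonds form: C4-C3 and C9-O5. C4-C9 drops to a single bond, and C3-O5 drops to a single bond. The terminal oxygen stays on C9 as a carbonyl oxygen. Each product has a four-membered ring with one oxygen in it. Going round that ring: C9, C4, C3, O5, and back to C9.

The one thing changed is the substituent on C4. In the trifluoromethyl member it is a trifluoromethyl group, attached through its carbon; in the fluoro member it is a single fluorine atom. Either group stands directly on C4, a reacting atom.

Products: the trifluoromethyl member gives a beta-lactone with the trifluoromethyl group on C4 and the difluorophenyl ring on C3; the fluoro member gives a beta-lactone with fluorine on C4 and that ring on C3. Each is drawn as one stereoisomer, with stereocentres at C3 and C4.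

No lower barrier is named where the two lie within 1.0 kcal/mol; the numbers compared are electronic energies in the gas phase; no structure is optimised anew for either level: the geometries are those of B3LYP-D3(BJ)/def2-SVP; either member's barrier starts from the separated molecules. The trifluoromethyl member's barrier stands at 21.9 kcal/mol and the fluoro member's at 10.0 kcal/mol at B3LYP/def2-SVP, a gap of 11.9 kcal/mol with the fluoro member as the lower. At B3LYP-D3(BJ)/def2-SVP, the trifluoromethyl member has a barrier of 17.2 kcal/mol and the fluoro member one of 5.9 kcal/mol; the gap is 11.3 kcal/mol, and the lower barrier is the fluoro member's. The barriers move by -4.7 kcal/mol for the trifluoromethyl member and by -4.1 kcal/mol for the fluoro member between B3LYP/def2-SVP and B3LYP-D3(BJ)/def2-SVP; the gap, the fluoro member's barrier less the trifluoromethyl member's, goes from -11.9 kcal/mol to -11.3 kcal/mol: a move of 0.6 kcal/mol. For the 461 pairs counted in this class, which 357 reactions make up, a barrier's move has a median size of 5.6 kcal/mol, a gap's move one of 0.7 kcal/mol, and eight of ten gaps move by no more than 1.4 kcal/mol; counted over the 356 pairs whose gap is called at B3LYP/def2-SVP: the same order at B3LYP-D3(BJ)/def2-SVP in 318, the other order in 1, too close to call in 37; this pair is among those counted. For a further pair of this class, the estimate of the gap at B3LYP-D3(BJ)/def2-SVP is the gap at B3LYP/def2-SVP, to within 1.4 kcal/mol in eight cases of ten; the barriers themselves move at least twice as far: 5.6 kcal/mol in the median against 0.7 kcal/mol; these numbers leave aside how near either level comes to the truth. Here the gap moves by 0.6 kcal/mol and so lies within the 1.4 kcal/mol that eight of ten keep; the order of the two holds, with the fluoro member the lower at B3LYP/def2-SVP as at B3LYP-D3(BJ)/def2-SVP.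

How often such an estimate holds was counted on some computed cases of the class; for further cases it may hold less often.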